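Read off the drawings, the two reactions share one alkyne, `[CH:6]#[C:5]c1ncco1`, whose C5 bears a five-membered ring of carbon, nitrogen and oxygen atoms and whose C6 bears a hydrogen. The other partner is where they part: `CC(=O)[CH:9]=[N+:2]=[N-:8]` has an acetyl group on C9, and `C=[N+]=[N-]` has a hydrogen in that position. Drawn in full, the acetyl member is `CC(=O)[CH:9]=[N+:2]=[N-:8].c1coc([C:5]#[CH:6])n1>>CC(=O)[C@@H:9]1[N:2]=[N:8][C:5](c2ncco2)=[CH:6]1` and the hydrogen member is `[CH2:9]=[N+:2]=[N-:8].c1coc([C:5]#[CH:6])n1>>c1coc([C:5]2=[CH:6][CH2:9][N:2]=[N:8]2)n1`. In both, C9 joins C6 and N8 joins C5, closing a ring of five atoms that holds C9, N2, N8, C5 and C6, while C9-N2 drops to a single bond and C5-C6 drops from a triple to a double bond. The one change therefore sits directly on an atom that gains a bond.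

Three questions open here. How high is the barrier in each member? At which of the two new bonds does the transition state differ between the members, the one at C9 or the one at C5? How evenly do the two new bonds develop in each?

The setting, unless another is named: electronic energy, ωB97M-V/def2-TZVP//B3LYP-D3(BJ)/def2-SVP, the gas phase, with a barrier measured from the separated molecules. In the calculation, from the hydrogen member to the acetyl member the barrier in electronic energy above the separated molecules at ωB97M-V/def2-TZVP//B3LYP-D3(BJ)/def2-SVP in the gas phase goes up by 2.1 kcal/mol, from 14.3 kcal/mol to 16.4 kcal/mol.

For the progress of the bonds, bond orders are Wiberg bond orders in the IAO basis, at B3LYP-D3(BJ)/def2-SVP. In each member the reacting atoms of the transition state form a ring of five atoms, and the carbonyl group of the acetyl member is s-trans. The inquiry starts at the carbon that carries the varied group, and there the two members are about the same in the C9-C6 distance and the mean share of their change in bond order that the two forming bonds have made, all at the transition state. The other new bond lies across the ring from that carbon, at the far end of the nitrogen chain, and in the optimised structures N8-C5 at the transition state of the acetyl member, 2.36 Å, is shorter than that bond at the transition state of the hydrogen member, 2.54 Å. Within the hydrogen member, C9-C6 is further along than N8-C5 at the transition state of the hydrogen member. On the evenness of the two bonds, the synchronicity at the transition state of the hydrogen member, 0.66, is smaller than that at the transition state of the acetyl member, 0.79. As for the position on the path, the transition state is early in both members.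

The step ends in the closed ring, and for that end point the reaction energy in electronic energy between the separate, relaxed molecules of the two sides at ωB97M-V/def2-TZVP//B3LYP-D3(BJ)/def2-SVP in the gas phase for the hydrogen member, -59.9 kcal/mol, is lower than that for the acetyl member, -51.4 kcal/mol. A second pair of barriers stands beside the first: the barrier in electronic energy above the separated molecules at B3LYP-D3(BJ)/def2-SVP in the gas phase for the acetyl member, 13.2 kcal/mol, is higher than that for the hydrogen member, 10.7 kcal/mol.

And the N8-C5 distance at the transition state, set beside the barrier?

In this pair the lower barrier in electronic energy above the separated molecules at ωB97M-V/def2-TZVP//B3LYP-D3(BJ)/def2-SVP in the gas phase goes with the longer N8-C5 distance at the transition state.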